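`C=[CH:7]/[N:1]=[C:3](/N)[N:6](C)C`

A ring of four atoms, N1, C3, N6 and C7, holds every bond change at the saddle point of the step `C=[CH:7]/[N:1]=[C:3](/N)[N:6](C)C>>C=[CH:7][N:6](C)C.N[C:3]#[N:1]`. The steps classed with this one are steps that start from one molecule, taken from a public data set and computed anew; they share one pattern of bonds with it: a carbon-nitrogen bond forms, two carbon-nitrogen bonds break and a carbon-nitrogen double bond becomes a triple bond. In the steps of one class the same bonds change and the same ones share an atom; the members have at most 9 non-hydrogen atoms. The reactant `C=[CH:7]/[N:1]=[C:3](/N)[N:6](C)C` is a guanidine: the central carbon C3 carries N1 by a double bond, N6 by a single bond, and an amino group. N1 bears a vinyl group through C7, which carries one hydrogen and a methylene end. N6 bears two methyl groups. As drawn, C7 stands on the same side of the double bond between N1 and C3 as N6, and the amino group stands on the opposite side. N6-C7 forms between the dimethylamino nitrogen and the vinyl carbon. C7-N1 breaks and N6-C3 breaks: these are the bonds that hold the vinyl group on N1 and the dimethylamino group on C3. C3-N1 rises to a triple bond. Two molecules result. In the enamine `C=[CH:7][N:6](C)C`, C7 now bears N6 in place of N1. In cyanamide, `[N:1]#[C:3]N`, C3 and N1 form a cyano group, with N1 terminal and C3 bearing the amino group. B3LYP-D3(BJ)/def2-SVP, gas phase, for energies, geometries and harmonic frequencies alike; in this class one molecule passes through the saddle point, and both barriers count from the minimum at the reactant end of the path. A barrier with zero-point energy is the electronic barrier plus the change in the energy that vibrations retain at absolute zero. This step has an electronic barrier of 78.4 kcal/mol; with zero-point energy it stands at 76.6 kcal/mol: a correction of -1.8 kcal/mol. The class is counted over 36 steps: their median correction is -2.2 kcal/mol, and four in five of them fall between -2.9 kcal/mol and -1.9 kcal/mol; the step told here lies over that range. On a further step of the class take 2.2 kcal/mol off the electronic barrier and keep a margin of 0.7 kcal/mol: that held in at least four of five counted steps. Checked on this step itself: 76.2 kcal/mol from the rule, 76.6 kcal/mol from the calculation, a distance of 0.4 kcal/mol, inside the margin; the margin is the greater distance from the median to an end of the range, so a step past the end nearer the median may still fall inside it.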